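`N[CH:8]=[O:13].C=[C:2](N)[NH2:10]>>C=[C:2](N)[O:13][CH:8](N)[NH2:10]` is the first reaction, and `C[C:1]1([C:3](N)=[CH2:12])O[CH:7]1O.[H][H]>>C/[C:1](O[CH2:7]O)=[C:3](/N)[CH3:12]` is the second. In `N[CH:8]=[O:13]`, C8 is a carbonyl carbon that carries an amino group and one hydrogen, and O13 is the oxygen double-bonded to it. In `C=[C:2](N)[NH2:10]`, C2 is an alkene carbon double-bonded to an unlabelled methylene end; it carries two amino groups, and N10 is the nitrogen of one of them. In `C[C:1]1([C:3](N)=[CH2:12])O[CH:7]1O`, C1 and C7 are the two carbons of a three-membered ring closed by an oxygen. C1 also bears a methyl group and C3, while C7 bears a hydroxyl group and one hydrogen. C3 is an alkene carbon with an amino group, and C12 is the methylene end double-bonded to it. Ha and Hb are the two atoms of the hydrogen molecule, `[H][H]`.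

Now the changes in the first reaction, where two bonds form and one breaks. The nitrogen N10 moves from C2 to C8: C2-N10 breaks and C8-N10 forms. C2-O13 forms in the same step, and C8-O13 drops to a single bond. At the transition state the reacting atoms C8, N10, C2 and O13 form a ring of four atoms. The end of the arrow shows `C=[C:2](N)[O:13][CH:8](N)[NH2:10]`. There O13 bridges C2 and C8. C2 still carries its methylene end and its remaining amino group, now beside an oxygen in place of the lost nitrogen. C8 still carries its hydrogen and its original amino group, and N10 now stands on it as well. The carbonyl group of the start is gone, and what is new is a carbon bearing two amino groups and an oxygen, tied through that oxygen to an alkene carbon.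

The second reaction has two bonds that form, two that break and two that change order. Ha-Hb breaks, and its two atoms go to opposite ends of the organic partner: C7-Ha forms at one end and C12-Hb at the other. C7-C1 breaks, which opens the three-membered ring, and the ring oxygen stays bonded to both carbons. C12-C3 drops to a single bond, and C1-C3 rises to a double bond. At the transition state the reacting atoms C7, Ha, Hb, C12, C3 and C1 form a ring of six atoms. The product is `C/[C:1](O[CH2:7]O)=[C:3](/N)[CH3:12]`. In it C12 has become a methyl group on C3, which still holds its amino group. C1 holds its methyl group and the oxygen, and that oxygen links it to C7. C7 now bears that oxygen, the hydroxyl group, its original hydrogen and Ha. What is new is an open chain with an oxygen between an alkene carbon and a carbon bearing the hydroxyl group.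

Both products are open chains in which an oxygen sits on a carbon of a carbon-carbon double bond. The double bond of the first reaction stays where it was drawn at the start, and that of the second reaction moves along the chain. Only the second reaction opens a drawn ring.

Read across the two drawings, in the second reaction a hydrogen is among the atoms whose bonds form or break, in the first reaction none is; both start from two molecules and end as one; the two are paired because their electronic barriers lie within 5.0 kcal/mol, their heavy atoms within three, they share no molecule and are not of one class. The groups differ as well: the product of the first reaction holds three amino groups and one oxygen, and the product of the second reaction holds one amino group, two oxygens and two methyl groups.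

All barriers here stand at ωB97M-V/def2-TZVP on geometries from B3LYP-D3(BJ)/def2-SVP in the gas phase; each barrier is counted from the separated molecules. A frequency calculation at B3LYP-D3(BJ)/def2-SVP gives the zero-point and thermal terms; the temperature is 298.15 K. From electronic energy to free energy, the first reaction's barrier in kcal/mol reads 60.3 (electronic energy), 62.1 (zero-point energy added), 60.9 (enthalpy), 74.2 (free energy, harmonic, 1 atm), 72.4 (free energy, low modes after Grimme, 1 M). From electronic energy to free energy, the second reaction's barrier in kcal/mol reads 64.8 (electronic energy), 66.6 (zero-point energy added), 64.8 (enthalpy), 73.7 (free energy, harmonic, 1 atm), 71.7 (free energy, low modes after Grimme, 1 M). From 1 atm to 1 M both free-energy barriers fall by 1.9 kcal/mol at 298.15 K (RT ln 24.46): in each reaction two molecules become one saddle point. The low modes' treatment after Grimme moves the first reaction's barrier by +0.1 and the second's by -0.1 kcal/mol in the last step, apart from the standard state. In electronic energy the second reaction's barrier is the higher by 4.5 kcal/mol; in free energy (low modes after Grimme, 1 M) the two lie within 1.0 kcal/mol of each other: the gap has closed to within that mark. Zero-point energy gives 0.0, the step to enthalpy +0.6, the step to free energy +4.4 and the last step +0.2 kcal/mol to the first reaction's barrier less the second's: in sum +5.2 kcal/mol, from -4.5 kcal/mol in electronic energy to +0.7 kcal/mol in free energy (low modes after Grimme, 1 M); a plus raises the first reaction's barrier against the second's. Of the four steps the step to free energy moves the gap most; among pairs of this kind (a hydrogen at the changing bonds in one reaction alone; both from two molecules to one) chosen as this one is, computed alike, in which one step leads at all, it is that step in 42 of every 100. From enthalpy to free energy (harmonic, 1 atm) the first reaction's barrier shifts by +13.3 and the second reaction's by +8.9 kcal/mol; 4.4 kcal/mol lies between the two steps, and the higher one is the first reaction's. The first reaction's step from enthalpy to free energy (harmonic, 1 atm), +13.3 kcal/mol, by its parts: +10.6 from translation, +4.9 from rotation, -2.2 kcal/mol from vibrations. The second reaction: translation +8.4, rotation +0.9, vibrations -0.4 kcal/mol: together the step of +8.9 kcal/mol from enthalpy to free energy (harmonic, 1 atm). From the motion of whole molecules (translation and rotation) come 6.2 kcal/mol between the two steps, and 1.8 kcal/mol of that is taken back by the vibrations; the larger of the two differences comes from the motion of whole molecules in 82 of 100 pairs of this kind in which this step leads. In 67 of 100 pairs of this kind the zero-point step is the lower where a hydrogen is among the atoms whose bonds form or break; in this pair the two zero-point steps are about the same; here every pair of the kind is counted, whichever step leads, and only the two zero-point steps are compared.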